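The question is how high the barrier of the step `N#CC/[CH:2]=[S+:1]/[O-:9].C[C:4]#[C:5]c1ccoc1>>C[C:4]1=[C:5](c2ccoc2)[O:9][S:1][C@H:2]1CC#N` lies at each of three levels of theory, all on one set of optimised structures.

Two bonds form, C2-C4 and O9-C5. Nothing breaks outright as drawn: C2-S1 drops to a single bond, and C4-C5 goes from a triple to a double bond. In the left-hand partner, S1 carries a formal positive charge, O9 a formal negative one, and C2 bears the cyanomethyl group. In the right-hand partner, C4 bears a methyl group and C5 bears the furan ring. In the product, C2, S1, O9, C5 and C4 make up a ring, and both formal charges are gone.

The step drawn here, read from left to right, is a 1,3-dipolar cycloaddition of a sulfine (a thiocarbonyl oxide) to an alkyne.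

At the saddle point the reacting atoms form a ring of five atoms. This saddle point and the minima on both sides were optimised at B3LYP-D3(BJ)/def2-SVP, and each other level is a single point on those structures. Two questions are open. How high is the barrier, and how far does its value differ from level to level? What reaction energy belongs to each level?

The level is B3LYP-D3(BJ)/def2-SVP in the gas phase and the energies are given in electronic energy, unless something else is named; a barrier is counted from the separated molecules. For the geometry's own level, the calculation gives a barrier in electronic energy above the separated molecules at B3LYP-D3(BJ)/def2-SVP in the gas phase that comes to 12.2 kcal/mol. The step as a whole comes out with a reaction energy of -65.5 kcal/mol in electronic energy between the separate, relaxed molecules of the two sides at B3LYP-D3(BJ)/def2-SVP in the gas phase.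

Next in line is a single point with the structures left as they are, and on them the saddle point stands at a barrier in electronic energy above the separated molecules at B3LYP-D3(BJ)/def2-TZVP//B3LYP-D3(BJ)/def2-SVP in the gas phase that comes to 18.8 kcal/mol. The two sides of the step are separated by a reaction energy of -47.1 kcal/mol in electronic energy between the separate, relaxed molecules of the two sides at B3LYP-D3(BJ)/def2-TZVP//B3LYP-D3(BJ)/def2-SVP in the gas phase. Going from B3LYP-D3(BJ)/def2-SVP to B3LYP-D3(BJ)/def2-TZVP//B3LYP-D3(BJ)/def2-SVP, in electronic energy in the gas phase, raises the barrier, counted from the separated molecules, by 6.6 kcal/mol.

A further single point on the same structures yields a barrier in electronic energy above the separated molecules at B3LYP/6-31G(d)//B3LYP-D3(BJ)/def2-SVP in the gas phase that comes to 20.2 kcal/mol. For the whole step it yields a reaction energy of -55.0 kcal/mol in electronic energy between the separate, relaxed molecules of the two sides at B3LYP/6-31G(d)//B3LYP-D3(BJ)/def2-SVP in the gas phase. Going from B3LYP-D3(BJ)/def2-SVP to B3LYP/6-31G(d)//B3LYP-D3(BJ)/def2-SVP, in electronic energy in the gas phase, raises the barrier, counted from the separated molecules, by 8.1 kcal/mol.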